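`C/C([O-])=[CH:7]\[N+:9](=[CH:2]\C)[CH3:6]`

Three carbons sit on the nitrogen N9 of `C/C([O-])=[CH:7]\[N+:9](=[CH:2]\C)[CH3:6]`, and that nitrogen bears the formal positive charge. C6 is a methyl group. C2 is joined to N9 by a double bond and carries a hydrogen and a methyl group of its own. C7 is joined to N9 by a single bond; it carries a hydrogen and is tied by a double bond to a carbon that holds a methyl group and the oxygen with the formal negative charge. The molecule as a whole is neutral.

Across the arrow stands `CC(=O)/[CH:7]=[N:9]/[CH:2](C)[CH3:6]`. Here N9 has no formal charge and two carbon neighbours, C2 and C7. C2 carries two methyl groups, one of them C6, and its hydrogen. The carbon next to C7 now has a double bond to its oxygen.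

Reading the two structures against each other, six bonds change. C2-C6 forms and C6-N9 breaks. C7-N9 rises to a double bond, and C2-N9 drops to a single bond; the bond from C7 to the oxygen-bearing carbon also drops to a single bond, and that carbon's bond to oxygen rises to a double bond. The methyl group C6 thus moves from N9 to its neighbour C2. At the transition state C2, C6 and N9 are the corners of a ring of three atoms, and C7-N9 lies outside that ring.

To follow C6 along the path, energies and bond orders are needed. What follows is electronic energy at B3LYP-D3(BJ)/def2-SVP in the gas phase wherever nothing else is named, with each barrier counted from the minimum at the reactant end of the path. The bond orders are of Wiberg's kind, in the IAO basis. Take C6 and its two partners, C2 and N9: at 27% of the stretch of the path in which the bonds change the electronic energy at B3LYP-D3(BJ)/def2-SVP in the gas phase is 46.6 kcal/mol above the minimum at the reactant end of the path, with C2-C6 at 2.16 Å (bond order 0.24), C6-N9 at 1.77 Å (0.68).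

Between the two structures the path passes a transition state. Where does the transition state lie? The transition state comes at 36% of the stretch of the path in which the bonds change. Judged by how far the bond changes have come, the transition state is central. Along the path the bonds change in one stage.

The next thing to settle is the height of that saddle point. How high is the barrier? The calculation gives a barrier in electronic energy above the minimum at the reactant end of the path at B3LYP-D3(BJ)/def2-SVP in the gas phase that comes to 48.7 kcal/mol, and beside it stands a barrier in electronic energy above the minimum at the reactant end of the path at ωB97M-V/def2-TZVP//B3LYP-D3(BJ)/def2-SVP in the gas phase that comes to 46.0 kcal/mol.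

What remains is the stretch behind the transition state. Look again at C6 and its partners C2 and N9: at 95% of the stretch of the path in which the bonds change the electronic energy at B3LYP-D3(BJ)/def2-SVP in the gas phase is 4.3 kcal/mol below the minimum at the reactant end of the path, with C2-C6 at 1.72 Å (bond order 0.91), C6-N9 at 2.17 Å (0.04).

At 95% of that stretch the path is not yet at its end: the energy there lies 28.2 kcal/mol above the minimum at the product end of the path. The step carries a -32.5 kcal/mol reaction energy in electronic energy between the minima at the two ends of the path at B3LYP-D3(BJ)/def2-SVP in the gas phase.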